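`C[O:8][CH:9](N)[NH:2][OH:5]`

Can you walk me through this rearrangement bond by bond?

Start with the ring of atoms in which the bonds change: four atoms, N2, O8, C9 and O5. The reaction as drawn is `C[O:8][CH:9](N)[NH:2][OH:5]>>C[O:8][NH:2][CH:9](N)[OH:5]`. Going round that ring, N2 is joined to O8, O8 to C9, C9 to O5 and O5 back to N2, old and new bonds counted alike. On the left, a methyl group stands on O8, O8 stands on C9, and C9 also carries an amino group, one hydrogen and N2. N2 has one hydrogen and the hydroxyl oxygen O5. On the right, the methyl group is still on O8, but O8 now stands on N2, while O5, still with its hydrogen, stands on C9 beside the amino group. C9 and N2 stay joined on both sides, and no hydrogen changes its atom. So C9-O8 and N2-O5 break, and N2-O8 and C9-O5 form.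

Two conventions come first, for the energies and for the bonds. Barriers are counted from the minimum at the reactant end of the path; unless something else is named they are given in electronic energy, in the gas phase, at B3LYP-D3(BJ)/def2-SVP. By bond order is meant the Wiberg bond order in the IAO basis, by charge the IAO charge.

Now follow the path from the reactant end, watching C9-O8 and N2-O5, the two bonds that break. 24% into the stretch of the path in which the bonds change, the electronic energy at B3LYP-D3(BJ)/def2-SVP in the gas phase stands at 43.2 kcal/mol above the minimum at the reactant end of the path; N2-O8 is 2.15 Å long (bond order 0.09), C9-O5 is 2.24 Å long (0.03), N2-O5 is 1.65 Å long (0.84), C9-O8 is 1.85 Å long (0.57).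

Where does the transition state lie? The transition state lies at 53% of the stretch of the path in which the bonds change. Turn at that point to N2-O8 and C9-O5, the two new bonds, and keep C9-O8 and N2-O5 in view. 53% into the stretch of the path in which the bonds change, the electronic energy at B3LYP-D3(BJ)/def2-SVP in the gas phase stands at 67.5 kcal/mol above the minimum at the reactant end of the path; N2-O8 is 1.93 Å long (bond order 0.41), C9-O5 is 2.06 Å long (0.23), N2-O5 is 1.93 Å long (0.43), C9-O8 is 2.09 Å long (0.21).

At 53% of that stretch the path is not yet at its end: the energy there lies 69.4 kcal/mol above the minimum at the product end of the path. The step has a reaction energy in electronic energy between the minima at the two ends of the path at B3LYP-D3(BJ)/def2-SVP in the gas phase that comes to -1.9 kcal/mol.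

How high is that transition state? The calculation gives a barrier in electronic energy above the minimum at the reactant end of the path at B3LYP-D3(BJ)/def2-SVP in the gas phase that comes to 67.5 kcal/mol. Beside it stands a barrier in electronic energy above the minimum at the reactant end of the path at ωB97M-V/def2-TZVP//B3LYP-D3(BJ)/def2-SVP in the gas phase that comes to 76.1 kcal/mol.

How far have the bond changes come at the transition state? Judged by how far the bond changes have come at the transition state, 50% on average (under 40% early, over 60% late), the transition state is central; the per cent of the stretch says where it lies on the way, which is another measure.

And do the bonds change together or one after the other? Along the path C9-O8 changes before N2-O8, and along the path C9-O8 changes before C9-O5. Along the path N2-O5 lags behind C9-O8, and along the path C9-O5 lags behind N2-O5.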